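The question is how high the barrier of the step `CCOC(=O)C(C)(C)[c:1]1[n:7][s:4][c:3](=O)[o:6]1>>CCOC(=O)C(C)(C)[C:1]#[N+:7][S-:4].O=[C:3]=[O:6]` stands and what its transition state looks like. The forecaster could see the drawn structures and the two breaking bonds C1-O6 and S4-C3, but it could see no number of the calculation.

As drawn, from left to right, this step is a loss of carbon dioxide from a 1,3,4-oxathiazol-2-one to a nitrile sulfide.

The five-membered ring runs from C1 over N7, S4, C3 and O6 back to C1, and C3 carries a further oxygen outside the ring. C1 bears a quaternary carbon with two methyl groups and the ester group. C3 and O6 end up in carbon dioxide, while C1, N7 and S4 form the nitrile sulfide.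

The forecaster reasoned that the saturated substituent on C1 could not conjugate with the forming carbon-nitrogen triple bond. The forecaster concluded that the barrier should be that of an unactivated ring of this kind. The forecaster judged S4-C3 to be the weaker and longer of the two ring bonds. It reasoned that this bond should lead and be stretched considerably. C1-O6 was expected to lag and to stretch less. The forecaster reasoned that both bonds would be elongated yet unbroken at the transition state. It concluded that the transition state would stand centrally on the path.

The saddle point of the calculation carries a single imaginary frequency of 391i cm-1. The path runs in one stage.

For the ring bond to O6, the optimised structures have a C1-O6 distance of 1.37 Å at the reactant end of the path and a C1-O6 distance of 2.06 Å at the transition state. The forecast of 1.95 Å for C1-O6 was 0.11 Å too short, which counts as a hit.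

On the sulfur side the same structures have an S4-C3 distance of 1.79 Å at the reactant end of the path and then an S4-C3 distance of 2.18 Å at the transition state. The forecast of 2.35 Å for S4-C3 was 0.17 Å too long.

How far have these bonds come in terms of bonding? The charges are IAO charges and the bond orders are of Wiberg's kind, in the IAO basis, at B3LYP-D3(BJ)/def2-SVP. The bond order of C1-O6 at the transition state, 0.25, is smaller than that of S4-C3, 0.54. Among the remaining ring bonds, the saddle point has a C1-N7 bond order of 2.30 at the transition state and a C3-O6 bond order of 1.54.

The motion at the saddle point divides up as well: C1-O6 makes up 62% of the stretching of the two breaking bonds in the imaginary mode, and S4-C3 makes up 38% of the stretching of the two breaking bonds in the imaginary mode. As for the sequence, along the path C1-O6 changes before S4-C3. C1-O6 has covered 76% of the way to its product bond order at the transition state, and S4-C3 has covered 48% of the way to its product bond order. The forecast that S4-C3 would lead, with C1-O6 lagging and stretching less, does not hold. On average the two breaking bonds stand at 62% of their change in bond order. The two bonds share a synchronicity of 0.78 at the transition state. The blind forecast that the transition state would be central does not hold: this is a late transition state.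

The charges come next. S4 carries a charge of 0.34 e on S4 at the reactant end of the path and then a charge of 0.09 e on S4 at the transition state. C3 carries a charge of 0.37 e on C3 at the reactant end of the path and then a charge of 0.51 e on C3 at the transition state. O6 carries a charge of -0.30 e on O6 at the reactant end of the path and then a charge of -0.45 e on O6 at the transition state.

What remains is the height of the climb. What follows is free energy (low modes after Grimme, 1 M) at ωB97M-V/def2-TZVP on geometries from B3LYP-D3(BJ)/def2-SVP in the gas phase wherever nothing else is named, with each barrier counted from the reactant at its lowest located minimum. For the two sides of the step, the calculation arrives at a reaction energy in free energy (low modes after Grimme, 1 M) between the separate, relaxed molecules of the two sides at ωB97M-V/def2-TZVP//B3LYP-D3(BJ)/def2-SVP in the gas phase that comes to 12.0 kcal/mol.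

On the effect of a surrounding medium, going from the gas phase to the SMD (solvation model based on density) continuum model of acetonitrile at B3LYP-D3(BJ)/def2-SVP, in electronic energy, lowers the barrier, counted from the reactant at its lowest located minimum, by 2.1 kcal/mol. Likewise, going from the gas phase to the SMD (solvation model based on density) continuum model of toluene at B3LYP-D3(BJ)/def2-SVP, in electronic energy, lowers the barrier, counted from the reactant at its lowest located minimum, by 1.1 kcal/mol.

Now the barrier itself. The barrier in free energy (low modes after Grimme, 1 M) above the reactant at its lowest located minimum in the gas phase, always with the saddle point and the minima on both sides as optimised at B3LYP-D3(BJ)/def2-SVP, comes to 30.0 kcal/mol at B3LYP-D3(BJ)/def2-SVP, 33.8 kcal/mol at M06-2X/6-311+G(d,p), 36.2 kcal/mol at PBE0-D3(BJ)/def2-SVP, 36.6 kcal/mol at ωB97X-D/def2-TZVP and 36.8 kcal/mol at ωB97M-V/def2-TZVP. The blind forecast of 33.0 kcal/mol for the barrier in free energy (low modes after Grimme, 1 M) above the reactant at its lowest located minimum at ωB97M-V/def2-TZVP//B3LYP-D3(BJ)/def2-SVP in the gas phase was 3.8 kcal/mol too low.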